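The two reactants are the azide anion `[N-:5]=[N+:7]=[N-:2]` and the secondary alkyl fluoride `C[CH:6](C)[F:1]`. In the anion a chain of three nitrogen atoms carries a formal negative charge on each terminal atom, N5 and N2, and a formal positive charge on the middle atom N7. In the fluoride the carbon C6 bears two methyl groups, one hydrogen atom and the fluorine F1. The products are the alkyl azide `C[CH:6](C)[N:5]=[N+:7]=[N-:2]` and the free fluoride ion `[F-:1]`. Comparison of the two sides gives the changes as drawn: N5-C6 forms and C6-F1 breaks, both at the same carbon atom, while the methyl groups and the hydrogen stay on C6. The negative charge that N5 carries in the anion ends on F1.

Three questions are open. How high is the barrier of this substitution? Where on the path does the transition state lie? Do the two bonds at C6 change together, or one after the other?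

Some conventions come in here. For the energies, barriers are counted from the complex of the two partners; the geometries were optimised in that medium too; unless something else is named they are given in electronic energy, in a conductor-like polarizable continuum model of acetonitrile, at B3LYP-D3(BJ)/ma-def2-SVP (with p functions on hydrogen). For the bonds, by bond order is meant the Wiberg bond order in the IAO basis.

The path is followed from the reactant end, and the things to look at are the two distances at C6 with their bond orders. Near the start, at 4% of the stretch of the path in which the bonds change the electronic energy at B3LYP-D3(BJ)/ma-def2-SVP (with p functions on hydrogen) in a conductor-like polarizable continuum model of acetonitrile is 12.3 kcal/mol above the complex of the two partners, with N5-C6 at 2.63 Å (bond order 0.03), C6-F1 at 1.57 Å (0.72).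

The next thing to look for is the top of the profile. According to the calculation, the transition state lies at 50% of the stretch of the path in which the bonds change. The climb to it comes out as a 30.3 kcal/mol barrier in electronic energy above the complex of the two partners at B3LYP-D3(BJ)/ma-def2-SVP (with p functions on hydrogen) in a conductor-like polarizable continuum model of acetonitrile. A single-point energy on the same geometries yields a 36.9 kcal/mol barrier in electronic energy above the complex of the two partners at ωB97M-V/def2-TZVP//B3LYP-D3(BJ)/ma-def2-SVP (with p functions on hydrogen) in a conductor-like polarizable continuum model of acetonitrile.

Beyond the top the same two distances are read again, now with attention to how much of a bond the nitrogen has to C6 and how much is left to the fluorine. On the product side, at 74% of the stretch of the path in which the bonds change the electronic energy at B3LYP-D3(BJ)/ma-def2-SVP (with p functions on hydrogen) in a conductor-like polarizable continuum model of acetonitrile is 24.8 kcal/mol above the complex of the two partners, with N5-C6 at 1.91 Å (bond order 0.56), C6-F1 at 2.34 Å (0.09).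

There remains the question of sequence, which is settled by the place on the path at which each bond has gone through the midpoint of its own change. For the bond to fluorine, C6-F1 is half changed at 36% of the stretch of the path in which the bonds change. For the bond to nitrogen, N5-C6 is half changed at 64% of that stretch. As the computed bond orders show, along the path N5-C6 lags behind C6-F1.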